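`CCC/[C:9](=[CH:3]/[CH:5]=[CH2:6])[CH:7]=[CH2:2]>>CCC[C:9]1=[CH:7][CH2:2][CH2:6][CH:5]=[CH:3]1`

`CC(=O)c1ccc(/[C:9](=[CH:3]/[CH:5]=[CH2:6])[CH:7]=[CH2:2])cc1>>CC(=O)c1ccc([C:9]2=[CH:7][CH2:2][CH2:6][CH:5]=[CH:3]2)cc1`

Read from left to right, both reactions drawn here are of one class: each is a 6 pi electrocyclic ring closure.

The propyl member and the 4-acetylphenyl member share the same working part: an open chain of six carbons, running C2, C7, C9, C3, C5, C6, with double bonds at C7-C2, C3-C9 and C6-C5 and single bonds between them. C2 and C6 are the methylene ends of this chain. In both reactions these two ends join: C6-C2 forms, and it is the one new bond. No bond breaks outright. The double bonds change places in the same step: C7-C2, C3-C9 and C6-C5 each drop to a single bond, while C9-C7 and C5-C3 each rise to a double bond.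

The one thing changed is the group on C9. In the propyl member it is a straight chain of three carbons. In the 4-acetylphenyl member it is a benzene ring, joined to C9 through one ring carbon, with an acetyl group on the ring carbon opposite. C9 lies inside the reacting chain but is neither end of the new bond: it is bonded to C7 and C3, two bonds from C2 and three bonds from C6. The bond from C9 to the group is drawn single on both sides of each reaction.

Each product is a six-membered ring holding two double bonds and two neighbouring methylene carbons. In each product the group stays on C9, a ring carbon of the double bond C9-C7.

Both media use one set of geometries, optimised in the gas phase; which barrier is the lower is said only for gaps over 1.0 kcal/mol; a barrier means, for both members, the height above the reactant at its lowest located minimum; the numbers compared are electronic energies at B3LYP-D3(BJ)/def2-SVP.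

The barriers in the gas phase are 28.0 kcal/mol for the propyl member and 26.6 kcal/mol for the 4-acetylphenyl member: the two lie 1.4 kcal/mol apart, and the 4-acetylphenyl member has the lower barrier.

In a conductor-like polarizable continuum model of toluene, the propyl member has a barrier of 28.2 kcal/mol and the 4-acetylphenyl member one of 26.6 kcal/mol; between the two lies a gap of 1.6 kcal/mol, the 4-acetylphenyl member being the lower.

The propyl member's barrier moves by +0.2 kcal/mol from the gas phase to the conductor-like model of toluene, the 4-acetylphenyl member's by 0.0 kcal/mol; the gap between the two, counted as the 4-acetylphenyl member's barrier less the propyl member's, changes from -1.4 kcal/mol to -1.6 kcal/mol, by 0.2 kcal/mol.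

With 146 pairs of 97 reactions of this class counted, a single barrier moves by a median of 0.1 kcal/mol, the gap of a pair by a median of 0.1 kcal/mol, signs left aside; eight of ten gaps stay within 0.2 kcal/mol; of the 92 pairs whose gap is called in the gas phase, the order in the conductor-like model of toluene is the same in 87, the reverse in none and too close to call in 5; the class's count takes in this pair too.

For a further pair of this class, the estimate of the gap in the conductor-like model of toluene is the gap in the gas phase, to within 0.2 kcal/mol in eight cases of ten; a barrier's own median move, 0.1 kcal/mol, does not exceed a gap's 0.1 kcal/mol; these numbers are on the change of medium alone, not on how true the continuum model is.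

This pair's own move of the gap, 0.2 kcal/mol, lies within the 0.2 kcal/mol that covers eight cases of ten; and the order stands: the lower barrier is the 4-acetylphenyl member's in the gas phase and in the conductor-like model of toluene.

How often such an estimate holds was counted on some computed cases of the class; for further cases it may hold less often.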